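`O=[S:3]1(=O)[CH2:6][CH:2]=[CH:9][C@@H:8]1c1cccc(F)c1>>O=[S:3]=O.Fc1cccc(/[CH:8]=[CH:9]\[CH:2]=[CH2:6])c1`

`O=[S:3]1(=O)[CH2:6][CH:2]=[CH:9][C@@H:8]1Cc1ccccc1>>O=[S:3]=O.c1ccc(C/[CH:8]=[CH:9]\[CH:2]=[CH2:6])cc1`

As drawn, from left to right, either reaction is a cheletropic loss of sulfur dioxide from a 3-sulfolene to a diene.

Both reactions share one ring and one set of bond changes. Each reactant is a five-membered ring of one sulfur atom and four carbon atoms, and the sulfur carries two doubly bonded oxygen atoms. Around the ring, S3 is joined to the methylene carbon C6, C6 to C2, C2 by a double bond to C9, C9 to C8, and C8 back to S3. C8 is a stereocentre and carries one hydrogen and the group that varies. In both reactions the C6-S3 and C8-S3 bonds break, and the drawing joins no two atoms that were apart. C6-C2 rises to a double bond, C9-C8 rises to a double bond, and C2-C9 drops to a single bond. The changed group stands on C8, an atom that loses a bond. In the 3-fluorophenyl member, C8 is bonded directly to a phenyl ring with fluorine at the meta position. In the benzyl member, a methylene carbon links C8 to an unsubstituted phenyl ring. The products of each reaction are sulfur dioxide and an open-chain diene, with C6 as its terminal methylene and C8 bearing the group; the group and C2 stand cis across C9-C8.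

One set of geometries, from B3LYP-D3(BJ)/def2-SVP, serves both kinds of energy, and the harmonic frequencies come from there too; gaps of 1.0 kcal/mol or less are left uncalled; all barriers here come from one level, B3LYP-D3(BJ)/def2-SVP, in the gas phase; either member's barrier starts from the reactant at its lowest located minimum; zero-point-corrected means that the zero-point energy of the harmonic vibrations is added to the electronic energy.

In electronic energy the calculation gives 19.2 kcal/mol for the 3-fluorophenyl member and 25.0 kcal/mol for the benzyl member, a gap of 5.8 kcal/mol with the 3-fluorophenyl member as the lower.

In the zero-point-corrected energy, the 3-fluorophenyl member has a barrier of 17.4 kcal/mol and the benzyl member one of 22.9 kcal/mol: the 3-fluorophenyl member has the lower barrier, by 5.5 kcal/mol.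

Going from electronic energy to the zero-point-corrected energy, the barrier of the 3-fluorophenyl member moves by -1.8 kcal/mol, that of the benzyl member by -2.1 kcal/mol; the gap between the two, counted as the benzyl member's barrier less the 3-fluorophenyl member's, changes from +5.8 kcal/mol to +5.5 kcal/mol, by 0.3 kcal/mol.

For the 397 pairs counted in this class, which 293 reactions make up, a gap moves by 0.2 kcal/mol in the median where a barrier moves by 1.9 kcal/mol (sizes alone), and by 0.3 kcal/mol or less in eight pairs of ten; counted over the 225 pairs whose gap is called in electronic energy: the same order in the zero-point-corrected energy in 211, the other order in none, too close to call in 14; this pair is among those counted.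

When a further pair of the class is taken up, take the gap in electronic energy as the estimate of the gap in the zero-point-corrected energy, usually to within 0.3 kcal/mol; a barrier by itself moves by 1.9 kcal/mol in the median, at least twice as far as a gap (0.2 kcal/mol); the 0.3 kcal/mol comes from the spread of the gaps' moves and says nothing of the error of the harmonic treatment.

This pair's own move of the gap, 0.3 kcal/mol, lies within the 0.3 kcal/mol that covers eight cases of ten; the 3-fluorophenyl member has the lower barrier in electronic energy and in the zero-point-corrected energy alike: the order holds.

How often such an estimate holds was counted on some computed cases of the class; for further cases it may hold less often.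

Outside that comparison, on the same geometries, the more reliable ωB97M-V/def2-TZVP gives electronic barriers of 34.7 kcal/mol for the 3-fluorophenyl member and 38.2 kcal/mol for the benzyl member.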